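How high is the barrier for `CC(C)[C:5](=[O:4])/[CH:8]=[CH:7]\[O:3][Si:2](C)(C)C>>CC(C)/[C:5]([O:4][Si:2](C)(C)C)=[CH:8]/[CH:7]=[O:3]`, and how far does that barrier differ from one setting of the calculation to the next?

Good question, and the place to begin is the bonds. O4-Si2 forms and O3-Si2 breaks: those are the only two bonds that are made or lost, and everything else is a rearrangement of single and double bonds along the chain that links the two oxygens. Let us read that chain atom by atom. In the reactant, C5 carries the isopropyl group and a double bond to O4. C5 is joined to C8, C8 is double-bonded to C7, and C7 holds O3, which carries Si2 with its three methyl groups. Three carbon atoms, C5, C8 and C7, therefore stand between the two oxygens. The drawing places C5 and O3 on the same side of the double bond between C8 and C7. That makes the reactant a ketone at one end of the chain and a silyl enol ether at the other.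

Now take Si2 across to O4 and redraw the chain. O4-C5 drops to a single bond. C5-C8 rises to a double bond. C8-C7 drops to a single bond. C7-O3 rises to a double bond. In the product, O4 bears the trimethylsilyl group and C5 keeps the isopropyl group, while C7 with its hydrogen and O3 make up an aldehyde group. The drawing places O4 and C7 on the same side of the double bond between C5 and C8. Each side of the arrow holds one carbonyl group, one carbon-carbon double bond and one oxygen-silicon bond. All of this happens in a single step with one saddle point between the two minima, and the height of that saddle point is what you asked about.

Energies are electronic, at B3LYP-D3(BJ)/def2-SVP; the barrier is counted from the minimum at the reactant end of the path; each number in a solvent rests on single points at the gas-phase geometries and is set against the gas phase; 0.5 kcal/mol or less counts as about the same. The calculation gives the transfer of Si2 from O3 to O4 a barrier of 10.7 kcal/mol in the gas phase. The conductor-like model raises the barrier by 0.1 kcal/mol in acetonitrile and leaves it unchanged to the tenth of a kcal/mol in toluene: both count as about the same as in the gas phase. SMD lowers the barrier by 0.3 kcal/mol in acetonitrile and lowers it by 0.2 kcal/mol in toluene: both count as about the same as in the gas phase. Which of the two continuum models is used, the conductor-like one or SMD, moves the barrier by no more than 0.5 kcal/mol for either solvent. Charges are IAO charges. The labelled atoms are Si2, the oxygens O3 and O4, and the carbons C5, C7 and C8 of the chain between them, and the bonds changing at them are O4-Si2, O3-Si2, C5-C8, C7-O3, O4-C5 and C8-C7. Signs aside, the labelled atoms bear about as much charge at the transition state as at the reactant end of the path. Of every 100 steps computed alike whose labelled atoms bear about as much charge, signs aside, at the transition state, acetonitrile in the conductor-like model lowers the barrier in 46, leaves it about the same in 36 and raises it in 18: this step is one of the 36 with about the same barrier; in SMD acetonitrile leaves this step's barrier about the same.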